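Can you take me through this step, bond by bond? `O=c1c([c:5]([O-:1])c2ccccc2o1)[C@@H]1OCCc2c1cccc2.[CH2:3](c1ccc(F)cc1)[Br:6]>>c1c2c(ccc1)[c:5]([O:1][CH2:3]c1ccc(cc1)F)c([C@H]1c3ccccc3CCO1)c(=O)o2.[Br-:6]`

Gladly. Begin with what has to change: O1-C3 forms and C3-Br6 breaks. What happens here is a substitution of halide by an aryloxide.

Now look at the atoms involved. O1 carries the formal negative charge and is bonded to C5, a carbon of the six-membered ring that also holds a ring oxygen and the carbonyl group. That ring is fused to a benzene ring. The ring carbon next to C5 bears a substituent whose own ring holds a further oxygen. C3 is a methylene carbon, bonded to Br6 and to a benzene ring with fluorine opposite the point of attachment. On the product side, O1 is bonded to both C5 and C3, and Br6 stands alone as bromide with the negative charge.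

Four questions are open. How long are the forming and breaking bonds at the saddle point? How straight is the line through O1, C3 and Br6? How much bonding do those distances carry? Which partner gives electrons?

The fluorobenzyl bromide has C3-Br6 of length 1.98 Å in the path's first minimum. Against that, the calculation finds lengths of 1.92 Å for O1-C3 and 2.65 Å for C3-Br6 at the saddle point, with O1-C3-Br6 at 164° at the saddle point. The new bond has O1-C3 at 1.46 Å at the path's product end.

Now for the bonding itself. Note that bond orders (Wiberg) and charges were computed with GFN2-xTB. The computed values set an O1-C3 bond order of 0.41 at the saddle beside a C3-Br6 bond order of 0.35. And what about the bond that links O1 to the ring? It shows a C5-O1 bond order of 1.30.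

Next, the electrons. Here the substrate has given up charge at the saddle point, and the fluorobenzyl bromide has taken up charge at the saddle point.

That leaves one more question: what is the barrier? The origin of both energies and geometries is a neural network potential, OrbMol v2. For the energy, barriers count from the partners' complex, as gas-phase electronic energy, unless said otherwise. The computation returns a barrier that comes to 20.6 kcal/mol. The barrier belongs to a single starting conformer. The potential approximates ωB97M-V with def2-TZVPD.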